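Let us start with what is drawn on the board, `c1cc(/[CH:6]=[CH:1]/[O:4][CH2:3][CH:2]=[CH2:5])ccn1`. C6 carries the pyridyl ring, attached at the ring carbon opposite the nitrogen, and is double-bonded to C1. C1 is bonded to the ether oxygen O4, O4 to the methylene C3, and the chain runs on through C2 to the terminal methylene C5, which bears nothing but hydrogens. The product is `c1cc([C@H:6]([CH2:5][CH:2]=[CH2:3])[CH:1]=[O:4])ccn1`. Reading one drawing against the other, C6-C5 forms and O4-C3 breaks. C1-O4 rises to a double bond, and so does C3-C2. C6-C1 drops to a single bond, likewise C2-C5. At the saddle point the reacting atoms make a ring of six atoms, in a chair shape.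

How high is the climb? The forecaster reasoned that the ring on C6 would steady the character developing at that carbon as the new bond grows. It also reasoned that the same ring would give up its conjugation with the alkene, so that the help to the barrier should stay limited. The pyridine was expected to help somewhat beyond a plain phenyl, and the bare allyl end was expected to add nothing. For the energy of reaction, the forecaster argued that the trade of bonds should pay off strongly, and that the lost conjugation should take back part of the gain.

Before any energy goes on the board we fix our convention: the level is ωB97M-V/def2-TZVP//B3LYP-D3(BJ)/def2-SVP in the gas phase and the energies are given in electronic energy, unless something else is named; a barrier is counted from the reactant at its lowest located minimum. For this chair saddle point we then write down a 32.0 kcal/mol barrier in electronic energy above the reactant at its lowest located minimum at ωB97M-V/def2-TZVP//B3LYP-D3(BJ)/def2-SVP in the gas phase. The blind forecast of 27.0 kcal/mol for the barrier in electronic energy above the reactant at its lowest located minimum at ωB97M-V/def2-TZVP//B3LYP-D3(BJ)/def2-SVP in the gas phase was 5.0 kcal/mol too low. Across to the aldehyde, the calculation gives a reaction energy in electronic energy between the separate, relaxed molecules of the two sides at ωB97M-V/def2-TZVP//B3LYP-D3(BJ)/def2-SVP in the gas phase that comes to -15.0 kcal/mol. On that side of the ledger, the blind forecast of -17.0 kcal/mol for the reaction energy in electronic energy between the separate, relaxed molecules of the two sides at ωB97M-V/def2-TZVP//B3LYP-D3(BJ)/def2-SVP in the gas phase was 2.0 kcal/mol too low, which counts as a hit.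

Now we keep the geometries and change only the level: on the geometries optimised at B3LYP-D3(BJ)/def2-SVP, the saddle point's and those of the minima on both sides, the barrier in electronic energy above the reactant at its lowest located minimum in the gas phase comes to 26.7 kcal/mol at B3LYP-D3(BJ)/def2-SVP, 32.7 kcal/mol at M06-2X/6-31G(d), 33.0 kcal/mol at M06-2X/def2-TZVP, 33.5 kcal/mol at ωB97X-D/def2-SVP and 32.0 kcal/mol at ωB97M-V/def2-TZVP. Taking the geometry's own level as the reference, going from B3LYP-D3(BJ)/def2-SVP to M06-2X/6-31G(d)//B3LYP-D3(BJ)/def2-SVP, in electronic energy in the gas phase, raises the barrier, counted from the reactant at its lowest located minimum, by 6.0 kcal/mol. Next, going from B3LYP-D3(BJ)/def2-SVP to M06-2X/def2-TZVP//B3LYP-D3(BJ)/def2-SVP, in electronic energy in the gas phase, raises the barrier, counted from the reactant at its lowest located minimum, by 6.3 kcal/mol. And for the remaining functional, going from B3LYP-D3(BJ)/def2-SVP to ωB97X-D/def2-SVP//B3LYP-D3(BJ)/def2-SVP, in electronic energy in the gas phase, raises the barrier, counted from the reactant at its lowest located minimum, by 6.8 kcal/mol.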